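Problem: for `NC1[CH2:7][CH:3]1[OH:6].N[CH:8]=[CH2:2]>>NC([CH2:7][CH:8](N)[CH3:2])[CH:3]=[O:6]`, how high is the barrier, and how long are the two forming and the two breaking bonds at the transition state? The answer is wanted in the following convention. The energies are electronic energies at B3LYP-D3/TZVP in the gas phase, each side as the set optimised it, each molecule on its own: the energies and the saddle point come from the RGD1 data set, which assigned the saddle point to this reaction with a trained classifier and reports no path followed from it at a DFT level. Ours are the bond orders (Wiberg, IAO basis) and the IAO charges, at B3LYP-D3(BJ)/def2-SVP on the set's geometries.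

Solution, reading the structures. The reactant `NC1[CH2:7][CH:3]1[OH:6]` is a three-membered carbon ring that carries a hydroxyl group on C3 and an amino group on the neighbouring ring carbon; C7 is the ring methylene. The partner `[CH2:2]=[CH:8]N` is an alkene with an amino group on C8 and a methylene end, C2. In the product `[CH3:2][CH:8](N)[CH2:7]C(N)[CH:3]=[O:6]` the small ring is gone and C3 is an aldehyde carbon. So C7-C3 breaks and O6-H6 breaks, while C8-C7 forms and C2-H6 forms. C3-O6 rises to a double bond, and C8-C2 drops to a single bond.

What shape does the saddle point have? Counting H6, O6, C3, C7, C8 and C2, the reacting atoms form a ring of six.

How far has each bond come there? The optimised saddle point has lengths of 1.17 Å for C2-H6 and 2.58 Å for C8-C7 and 1.57 Å for O6-H6 and 1.78 Å for C7-C3 at the transition state. For the hydrogen handover: O6-H6 stands at 79% of its change in bond order, and C2-H6 stands at 75% of its change in bond order. For the carbon skeleton: C7-C3 stands at 37% of its change in bond order, and C8-C7 stands at 23% of its change in bond order. How evenly do the four bonds change? The bond orders yield a synchronicity of 0.71 at the transition state.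

How high is the climb? The calculation gives a 27.8 kcal/mol barrier above the separate reactants. What does the product side look like in energy? Computed for the step is a reaction energy of -41.9 kcal/mol. For the way back there is a reverse barrier above the product that comes to 69.7 kcal/mol.

Answer: a barrier of 27.8 kcal/mol above the separate reactants at B3LYP-D3/TZVP; C2-H6 at 1.17 Å and C8-C7 at 2.58 Å and O6-H6 at 1.57 Å and C7-C3 at 1.78 Å at the transition state. A second calculation, at the more reliable ωB97M-V/def2-TZVP//B3LYP-D3(BJ)/def2-SVP and with each molecule at its lowest located minimum, gives this step a forward barrier of 37.1 kcal/mol.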